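`COc1ccccc1[C:1](=[O:9])[CH2:8][SiH:7](C)C>>COc1ccccc1[C:1]([O:9][SiH:7](C)C)=[CH2:8]`

`C[SiH:7](C)[CH2:8][CH:1]=[O:9]>>C[SiH:7](C)[O:9][CH:1]=[CH2:8]`

One class holds both reactions shown: taken from left to right as drawn, either one is a 1,3-shift of a silyl group from carbon to oxygen.

The single change between the two structures is the group on C1: a 2-methoxyphenyl ring in the 2-methoxyphenyl member, a hydrogen atom in the hydrogen member. On the left-hand side of each reaction stands a carbonyl compound, a ketone in the 2-methoxyphenyl member and an aldehyde in the hydrogen member. There C1 is double-bonded to O9 and single-bonded to the methylene carbon C8, and C8 bears Si7, a silicon atom with two methyl groups and one hydrogen atom. On the right-hand side of each reaction stands a silyl enol ether, in which C8 is a terminal methylene carbon and O9 links C1 to Si7. The right-hand side has the new bond Si7-O9, and Si7-C8 is lost. C8-C1 rises to a double bond, and C1-O9 drops to a single bond. On both sides of both reactions the changed group therefore sits directly on an atom whose bonds change. In the 2-methoxyphenyl member the methoxy group lies further off, on the ring carbon adjacent to the one bound to C1.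

Reactants and products keep their gas-phase structures, and the solvent model is applied to these in a single-point calculation; one definition serves both members: right-hand side less left-hand side, taken between the reactant and the product, each at its lowest located minimum; neither the kind of energy nor the level changes: each number is an electronic reaction energy at B3LYP-D3(BJ)/def2-SVP; which member has the lower, that is the more negative, reaction energy is said only for differences above 1.0 kcal/mol.

For the reaction energy in the gas phase the calculation returns -4.1 kcal/mol for the 2-methoxyphenyl member and -9.5 kcal/mol for the hydrogen member: a difference of 5.4 kcal/mol, and the hydrogen member lies lower.

In a conductor-like polarizable continuum model of toluene the 2-methoxyphenyl member shows a reaction energy of -3.4 kcal/mol, the hydrogen member one of -8.5 kcal/mol; the two differ by 5.1 kcal/mol, with the hydrogen member the lower.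

The difference, the hydrogen member's reaction energy less the 2-methoxyphenyl member's, is itself a reaction energy: that of a formal exchange, the hydrogen member's reaction run forwards and the 2-methoxyphenyl member's run backwards.

The 2-methoxyphenyl member's reaction energy shifts by +0.7 kcal/mol between the gas phase and the conductor-like model of toluene; the hydrogen member's shifts by +1.0 kcal/mol; with its sign, the difference is -5.4 kcal/mol before and -5.1 kcal/mol after the change, 0.3 kcal/mol apart.

From 185 reactions of this class 196 pairs were formed and counted: the median sizes are 1.0 kcal/mol for the shift of a reaction energy and 0.2 kcal/mol for the change of a difference; in eight pairs out of ten the change stays at 0.4 kcal/mol or less; ranking is possible in the gas phase for 145 pairs: in the conductor-like model of toluene the ranking comes out the same in 143, opposite in none, too close to call in 2; that count includes this pair.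

In the case of one more pair from this class, the difference in the gas phase is kept as the estimate in the conductor-like model of toluene, with 0.4 kcal/mol either way covering eight cases out of ten; of the 145 ranked pairs the ranking survives in 143; single reaction energies are shifted at least twice as much, 1.0 kcal/mol against 0.2 kcal/mol in the median; agreement between the two settings is counted; the accuracy of the continuum model is a separate matter.

The rule, applied to this pair, misses by 0.3 kcal/mol, within the 0.4 kcal/mol allowed; and the hydrogen member keeps the lower reaction energy from the gas phase to the conductor-like model of toluene.

How often such an estimate holds was counted on some computed cases of the class; for further cases it may hold less often.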